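A sceptic starts with what is drawn and asks for numbers only once the drawing has been read. `CC(C)(C)[C@@:6]1(C)[CH:7]=[CH:9][C:5]1=O>>CC(C)(C)/[C:6](C)=[CH:7]/[CH:9]=[C:5]=O` C6 carries a tert-butyl group and a methyl group. Its neighbours in the ring are C5, the carbonyl carbon, and C7, a carbon with one hydrogen. The reactant holds a four-membered ring. Between the two sides, C5-C6 breaks. C7-C6 rises to a double bond. C9-C7 drops to a single bond. C5-C9 gains double-bond character. The step drawn here, read from left to right, is an electrocyclic ring opening of a cyclobutenone to a vinylketene.

What has to be known now? How high does the saddle point stand over the reactant? And when somebody quotes "the barrier", which quantity is meant, and which of the candidates belongs to this step? Those questions need a convention before they need a figure. The level here is ωB97M-V/def2-TZVP//B3LYP-D3(BJ)/def2-SVP in the gas phase and the kind of energy electronic energy, save where another is named; a barrier is measured from the reactant at its lowest located minimum. The climb from reactant to saddle point comes out as a 31.7 kcal/mol barrier at ωB97M-V/def2-TZVP//B3LYP-D3(BJ)/def2-SVP in the gas phase, in electronic energy, above the reactant at its lowest located minimum.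

Is that the whole answer? The nuclei have vibrations at both ends, and a careful reader asks what they do to the figure. With the zero-point term included, the calculation reaches a 30.1 kcal/mol barrier at ωB97M-V/def2-TZVP//B3LYP-D3(BJ)/def2-SVP in the gas phase, in electronic energy with zero-point energy, above the reactant at its lowest located minimum. Taken by itself, going from electronic energy to electronic energy with zero-point energy at B3LYP-D3(BJ)/def2-SVP in the gas phase lowers the barrier, counted from the reactant at its lowest located minimum, by 1.6 kcal/mol.

Does the thermal term move the figure again? As an enthalpy, the climb stands at a 30.1 kcal/mol barrier at ωB97M-V/def2-TZVP//B3LYP-D3(BJ)/def2-SVP in the gas phase, in enthalpy, above the reactant at its lowest located minimum. Viewed as a separate correction, going from electronic energy to enthalpy at B3LYP-D3(BJ)/def2-SVP in the gas phase lowers the barrier, counted from the reactant at its lowest located minimum, by 1.6 kcal/mol.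

The free energy of activation is the enthalpy of activation minus the temperature times the entropy of activation, taken between the saddle point and the reactant. With every mode treated as harmonic, the step shows a 29.8 kcal/mol barrier at ωB97M-V/def2-TZVP//B3LYP-D3(BJ)/def2-SVP in the gas phase, in free energy (harmonic, 1 atm), above the reactant at its lowest located minimum. Seen as a correction, going from electronic energy to free energy (harmonic, 1 atm) at B3LYP-D3(BJ)/def2-SVP in the gas phase lowers the barrier, counted from the reactant at its lowest located minimum, by 1.9 kcal/mol.

What about the low modes, which a sceptic asks about next? Their treatment after Grimme brings a 30.0 kcal/mol barrier at ωB97M-V/def2-TZVP//B3LYP-D3(BJ)/def2-SVP in the gas phase, in free energy (low modes after Grimme, 1 atm), above the reactant at its lowest located minimum.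

One choice remains open, the standard state. With harmonic modes, the step then has a 29.8 kcal/mol barrier at ωB97M-V/def2-TZVP//B3LYP-D3(BJ)/def2-SVP in the gas phase, in free energy (harmonic, 1 M), above the reactant at its lowest located minimum. With the Grimme low modes, it has a 30.0 kcal/mol barrier at ωB97M-V/def2-TZVP//B3LYP-D3(BJ)/def2-SVP in the gas phase, in free energy (low modes after Grimme, 1 M), above the reactant at its lowest located minimum.

Where does the step lead?

The step has a reaction energy of -1.4 kcal/mol at ωB97M-V/def2-TZVP//B3LYP-D3(BJ)/def2-SVP in the gas phase, in electronic energy, between the minima at the two ends of the path.

It also shows a reaction energy of -4.5 kcal/mol at B3LYP-D3(BJ)/def2-SVP in the gas phase, in electronic energy, between the minima at the two ends of the path.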